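The reactant `C[C:2]1=[C:8](C)[C@@H:5](Cc2ccccc2)[C:3]1=O` has a ring of four carbon atoms. C2 bears a methyl group, and C8 bears another; these two atoms share the double bond of the ring. C5 bears a benzyl group and one hydrogen. C3 is the carbonyl carbon, bonded to C2 and to C5. The reaction as drawn is `C[C:2]1=[C:8](C)[C@@H:5](Cc2ccccc2)[C:3]1=O>>C[C:2](/[C:8](C)=[CH:5]/Cc1ccccc1)=[C:3]=O`.

The step drawn here, read from left to right, is an electrocyclic ring opening of a cyclobutenone to a vinylketene.

Which bonds have to change? C3-C5 breaks. C3-C2 rises to a double bond, C8-C5 rises to a double bond, and C2-C8 drops to a single bond. On the right-hand side C2 still bears its methyl group, C8 its methyl group and C5 its benzyl group, while C3 still bears the oxygen. Nothing joins C3 to C5 any more, so the ring is gone.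

What would one expect from these structures? The forecaster pictured one concerted motion coupled to the stretching of C3-C5. It expected one stage and a single transition state, with no intermediate on the way. The forecaster judged that the transition state would lie near the middle of the path, with C3-C5 stretched and the double bond at C8-C5 still unfinished. The forecaster thought that the two methyl groups should do little net work on the barrier, and it reasoned that the benzyl group should rotate outward without penalty.

What does the path itself do? Energies are given in electronic energy at B3LYP-D3(BJ)/def2-SVP in the gas phase, unless something else is named, and a barrier is counted from the minimum at the reactant end of the path. The bond orders are of Wiberg's kind, in the IAO basis and the charges are IAO charges. The bond to watch is C3-C5: 4% into the stretch of the path in which the bonds change, the electronic energy at B3LYP-D3(BJ)/def2-SVP in the gas phase stands at 13.1 kcal/mol above the minimum at the reactant end of the path; C3-C5 is 1.65 Å long (bond order 0.86).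

Where does the transition state lie? The transition state comes at 55% of the stretch of the path in which the bonds change. And how far has C3-C5 stretched at that point? 55% into the stretch of the path in which the bonds change, the electronic energy at B3LYP-D3(BJ)/def2-SVP in the gas phase stands at 27.8 kcal/mol above the minimum at the reactant end of the path; C3-C5 is 2.14 Å long (bond order 0.41). The blind forecast that the transition state would be central holds: judged by how far the bond change has come at the transition state, 59% (under 40% early, over 60% late), the transition state is central; the per cent of the stretch says where it lies on the way, which is another measure.

How high is the barrier? The calculation gives a barrier of 30.9 kcal/mol in electronic energy above the minimum at the reactant end of the path at ωB97M-V/def2-TZVP//B3LYP-D3(BJ)/def2-SVP in the gas phase. The path itself carries a barrier of 27.8 kcal/mol in electronic energy above the minimum at the reactant end of the path at B3LYP-D3(BJ)/def2-SVP in the gas phase. The blind forecast of 28.0 kcal/mol for the barrier in electronic energy above the minimum at the reactant end of the path at B3LYP-D3(BJ)/def2-SVP in the gas phase came out 0.2 kcal/mol too high, which counts as a hit.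

Does anything interrupt the path? The blind forecast that the path would run in one stage holds: the path runs in one stage.

What remains of C3-C5 on the far side of the saddle point? 98% into the stretch of the path in which the bonds change, the electronic energy at B3LYP-D3(BJ)/def2-SVP in the gas phase stands at 18.6 kcal/mol above the minimum at the reactant end of the path; C3-C5 is 2.53 Å long (bond order 0.10).

At 98% of that stretch the path is not yet at its end: the energy there lies 9.6 kcal/mol above the minimum at the product end of the path. The whole step has a reaction energy of 9.0 kcal/mol in electronic energy between the minima at the two ends of the path at B3LYP-D3(BJ)/def2-SVP in the gas phase.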